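Start with what you can read off the drawing: `CC(C)(C)O[C:3]1=[CH:4][C:8](=O)[CH2:9]1>>CC(C)(C)O[C:3]([CH:4]=[C:8]=O)=[CH2:9]`. The reactant holds a four-membered ring. A tert-butoxy group sits on C3 through its oxygen, and C3 carries the double bond to C4. C8 bears the carbonyl oxygen and stands next to C4, and the methylene C9 links C8 back to C3.

As drawn, from left to right, this step is an electrocyclic ring opening of a cyclobutenone to a vinylketene.

Which bonds change? C8-C9 breaks. C4-C3 drops to a single bond, C8-C4 rises to a double bond, and C3-C9 rises to a double bond.

What should you expect from the structures alone? The forecaster reasoned that the oxygen on C3 would push electrons through the ring double bond into the carbonyl at C8. It reasoned that this conjugation would steady the reactant and make the ring reluctant to open. The forecaster expected a barrier raised by the loss of that conjugation on the way to the saddle point. It judged that a ketene would lie above its cyclic isomer even after the ring opened, and that the lost conjugation would push the product further up. The forecaster expected an uphill step.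

So how high is the climb? The level is ωB97M-V/def2-TZVP//B3LYP-D3(BJ)/def2-SVP in the gas phase and the energies are given in electronic energy, unless something else is named; a barrier is counted from the reactant at its lowest located minimum. For this saddle point you get a barrier in electronic energy above the reactant at its lowest located minimum at ωB97M-V/def2-TZVP//B3LYP-D3(BJ)/def2-SVP in the gas phase that comes to 28.0 kcal/mol. The blind forecast of 31.0 kcal/mol for the barrier in electronic energy above the reactant at its lowest located minimum at ωB97M-V/def2-TZVP//B3LYP-D3(BJ)/def2-SVP in the gas phase lies 3.0 kcal/mol over the calculated value.

Now walk through the kinds of energy. Zero-point energy is the vibrational energy that a molecule keeps even at absolute zero. With that term included, you read a barrier in electronic energy with zero-point energy above the reactant at its lowest located minimum at ωB97M-V/def2-TZVP//B3LYP-D3(BJ)/def2-SVP in the gas phase that comes to 26.2 kcal/mol. Going from electronic energy to electronic energy with zero-point energy at B3LYP-D3(BJ)/def2-SVP in the gas phase lowers the barrier, counted from the reactant at its lowest located minimum, by 1.8 kcal/mol. Enthalpy comes next, with a barrier in enthalpy above the reactant at its lowest located minimum at ωB97M-V/def2-TZVP//B3LYP-D3(BJ)/def2-SVP in the gas phase that comes to 26.3 kcal/mol. Move on to free energy and you meet a barrier in free energy (harmonic, 1 atm) above the reactant at its lowest located minimum at ωB97M-V/def2-TZVP//B3LYP-D3(BJ)/def2-SVP in the gas phase that comes to 26.1 kcal/mol. Treat the low modes differently and you have a barrier in free energy (low modes after Grimme, 1 atm) above the reactant at its lowest located minimum at ωB97M-V/def2-TZVP//B3LYP-D3(BJ)/def2-SVP in the gas phase that comes to 26.2 kcal/mol. What about the standard state? The harmonic treatment offers a barrier in free energy (harmonic, 1 M) above the reactant at its lowest located minimum at ωB97M-V/def2-TZVP//B3LYP-D3(BJ)/def2-SVP in the gas phase that comes to 26.1 kcal/mol. The Grimme treatment offers a barrier in free energy (low modes after Grimme, 1 M) above the reactant at its lowest located minimum at ωB97M-V/def2-TZVP//B3LYP-D3(BJ)/def2-SVP in the gas phase that comes to 26.2 kcal/mol.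

From where do you count? A second starting point gives a barrier in electronic energy above the minimum at the reactant end of the path at ωB97M-V/def2-TZVP//B3LYP-D3(BJ)/def2-SVP in the gas phase that comes to 28.0 kcal/mol.

And where does the step lead? The calculation gives a reaction energy in electronic energy between the minima at the two ends of the path at ωB97M-V/def2-TZVP//B3LYP-D3(BJ)/def2-SVP in the gas phase that comes to 8.2 kcal/mol. You also have a reaction energy in electronic energy between the minima at the two ends of the path at B3LYP-D3(BJ)/def2-SVP in the gas phase that comes to 6.5 kcal/mol. Another count offers a reaction energy in electronic energy between the separate, relaxed molecules of the two sides at ωB97M-V/def2-TZVP//B3LYP-D3(BJ)/def2-SVP in the gas phase that comes to 5.9 kcal/mol. The blind forecast of 8.0 kcal/mol for the reaction energy in electronic energy between the separate, relaxed molecules of the two sides at ωB97M-V/def2-TZVP//B3LYP-D3(BJ)/def2-SVP in the gas phase lies 2.1 kcal/mol over the calculated value.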